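Question: how does the methoxy group of `[CH2:4]=[C:9](C)[C:3](=C)[O:1]C` travel from C3 to C4 to give `C=C=C(C)COC`, where along the path does the transition state lie, and how high is the barrier?

Start with the reactant as drawn, with labels `C=[C:3]([O:1]C)[C:9](C)=[CH2:4]`. C3 carries the methoxy oxygen O1, an unlabelled terminal methylene group through a double bond, and a single bond to C9. C9 bears a methyl group and is doubly bonded to the terminal methylene carbon C4. In the product, `C=[C:3]=[C:9](C)[CH2:4][O:1]C`, O1 sits on C4, and C3 has become the middle carbon of an allene. The bookkeeping is short. C4-O1 forms. C3-O1 breaks. C9-C4 drops to a single bond, and C3-C9 rises to a double bond. The reacting atoms O1, C3, C9 and C4 make up a ring of four atoms at the transition state.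

What would one expect from the structures alone? The forecaster reasoned that only the pair of carbon-oxygen bonds is made and broken, so that the path should run through a single transition state in one stage. It reasoned that a migrating oxygen could not keep good overlap with both ends of the three-carbon unit at once. The old bond to C3 would therefore have to stretch before C4 came within reach, so cleavage was expected to come before bond formation. The forecaster thought that the methyl group on C9 and the lone pairs on O1 would give only slight help. It judged the allene product to be the less stable side, and it expected this to push the transition state toward the product end, making it late. From an unfavourable shift and an unfavourable outcome the forecaster inferred a barrier that should be high.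

Now the path itself, from the reactant end. Two conventions come beforehand: what follows is electronic energy at B3LYP-D3(BJ)/def2-SVP in the gas phase wherever nothing else is named, with each barrier counted from the minimum at the reactant end of the path, and charges are IAO charges and bond orders are Wiberg bond orders in the IAO basis. Near the start of the stretch the thing to look at is the distance from O1 to each of its two carbon partners: at 4% of the stretch of the path in which the bonds change the electronic energy at B3LYP-D3(BJ)/def2-SVP in the gas phase is 39.0 kcal/mol above the minimum at the reactant end of the path, with C4-O1 at 2.19 Å (bond order 0.04), C3-O1 at 1.41 Å (0.97). Where does the top of the path come? In the calculation, the transition state lies at 50% of the stretch of the path in which the bonds change. On this matter of position, the blind forecast that the transition state would be late does not hold: judged by how far the bond changes have come, the transition state is central. Beyond the top, look again at the same two bonds: at 75% of the stretch of the path in which the bonds change the electronic energy at B3LYP-D3(BJ)/def2-SVP in the gas phase is 66.2 kcal/mol above the minimum at the reactant end of the path, with C4-O1 at 1.53 Å (bond order 0.87), C3-O1 at 1.87 Å (0.25).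

Do the two carbon-oxygen bonds change one after the other? For the new bond, C4-O1 reaches half of its change at 44% of the stretch of the path in which the bonds change; for the old one, C3-O1 reaches half of its change at 57% of that stretch. As to the sequence, the blind forecast that C3-O1 would change before C4-O1 along the path has the numbers leaning against it: they put C4-O1 ahead, though not by enough on every measure for a firm call. The forecast that the path would run in one stage holds: the path has a single stage.

What remains is the height of the climb. The path's own level yields a barrier in electronic energy above the minimum at the reactant end of the path at B3LYP-D3(BJ)/def2-SVP in the gas phase that comes to 80.5 kcal/mol. A single-point energy on the same geometries returns a barrier in electronic energy above the minimum at the reactant end of the path at ωB97M-V/def2-TZVP//B3LYP-D3(BJ)/def2-SVP in the gas phase that comes to 81.7 kcal/mol. Regarding the height, the blind forecast of 52.0 kcal/mol for the barrier in electronic energy above the minimum at the reactant end of the path at B3LYP-D3(BJ)/def2-SVP in the gas phase came out 28.5 kcal/mol too low.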